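`[Cl:2][C:4][Cl:7].CCC(C)(C)[C:9]#[CH:6]>>CCC(C)(C)[C:9]1=[CH:6][C:4]1([Cl:2])[Cl:7]`

`[Cl:2][C:4][Cl:7].CC(C)(C(F)(F)F)[C:9]#[CH:6]>>CC(C)(C(F)(F)F)[C:9]1=[CH:6][C:4]1([Cl:2])[Cl:7]`

Taken from left to right as drawn, each of the two reactions is an addition of a singlet carbene to an alkyne (a cyclopropene forms).

The same partner stands on the left-hand side of both reactions: dichlorocarbene, in which C4 carries Cl2 and Cl7. Beside it stands a terminal alkyne, with C6 as its end carbon and C9 as its inner alkyne carbon. The right-hand side of each reaction is a single molecule, a cyclopropene whose ring consists of C4, C6 and C9, with both chlorine atoms on C4. The right-hand side has two bonds that the left-hand side lacks, C4-C6 and C4-C9, in the ethyl member and the trifluoromethyl member alike. No bond is gone as drawn; C6-C9, a triple bond on the left-hand side, is a double bond in the ring. The one group that is changed is the ethyl group of the ethyl member, which is a trifluoromethyl group in the trifluoromethyl member. On both sides this group sits on a quaternary carbon that also carries two methyl groups and is bonded to C9, an alkyne carbon on the left and a ring carbon on the right. The group stands on no atom whose bonds change and next to none: one carbon lies between it and C9.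

Either member's reaction energy is a difference between the separate, relaxed molecules of the two sides: right-hand side less left-hand side; the structures of reactants and products were optimised once, in the gas phase, and both media use them; two reaction energies within 1.0 kcal/mol of each other are too close to call; otherwise the more negative one is named as the lower; the level B3LYP-D3(BJ)/def2-SVP and electronic energy are common to the four reaction energies. In the gas phase, -75.2 kcal/mol is computed as the reaction energy of the ethyl member, -74.4 kcal/mol as that of the trifluoromethyl member; neither is named as the lower, since 0.8 kcal/mol is too close to call. The reaction energies in a conductor-like polarizable continuum model of acetonitrile are -74.5 kcal/mol (the ethyl member) and -73.3 kcal/mol (the trifluoromethyl member): the ethyl member is lower in reaction energy by 1.2 kcal/mol. The trifluoromethyl member's reaction energy less the ethyl member's equals the energy of an exchange on paper, in which the trifluoromethyl member's reaction runs forwards and the ethyl member's backwards. The shifts from the gas phase to the conductor-like model of acetonitrile are +0.7 kcal/mol (the ethyl member) and +1.1 kcal/mol (the trifluoromethyl member); the difference reads +0.8 kcal/mol in the gas phase and +1.2 kcal/mol in the conductor-like model of acetonitrile and so changes by 0.4 kcal/mol. From 135 reactions of this class 177 pairs were formed and counted: 0.3 kcal/mol is the median size of a difference's change, 0.4 kcal/mol that of a reaction energy's shift; in eight pairs out of ten the change is 0.7 kcal/mol or less; of 79 pairs with a lower member in the gas phase, that member is still the lower in the conductor-like model of acetonitrile in 67, the other one in none, and the call is too close in 12; the pairs counted for the class include this pair. Given a further pair from this class, the difference in the conductor-like model of acetonitrile can be put equal to the one in the gas phase, a rule that is off by 0.7 kcal/mol or less eight times out of ten; of the 79 ranked pairs the ranking survives in 67; a difference changes by 0.3 kcal/mol in the median, a reaction energy on its own shifts by 0.4 kcal/mol: more, though not twice as much; whether the continuum model is right in itself, these counts do not say. Held against that rule, this pair's difference changes by 0.4 kcal/mol, within the rule's 0.7 kcal/mol; the call is too close in the gas phase; in the conductor-like model of acetonitrile the lower reaction energy belongs to the ethyl member.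

How often such an estimate holds was counted on some computed cases of the class; for further cases it may hold less often.

With the geometries unchanged, a better level, ωB97M-V/def2-TZVP, gives gas-phase reaction energies of -68.8 kcal/mol for the ethyl member and -68.4 kcal/mol for the trifluoromethyl member.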